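`C[C@@:3]1([CH:5]=O)[CH:2]=[CH:6][CH:8]=[C:9]1F`

Start with C3, the ring carbon that carries both a methyl group and a formyl group, whose carbon is C5. One ring neighbour of C3 is C2, which has one hydrogen and a double bond to C6. The other ring neighbour is C9, which carries the fluorine and a double bond to C8. The ring has five members and two double bonds.

The step as drawn is `C[C@@:3]1([CH:5]=O)[CH:2]=[CH:6][CH:8]=[C:9]1F>>C[C:3]1=[C:9](F)[CH:8]=[CH:6][C@H:2]1[CH:5]=O`. As drawn, from left to right, this step is a [1,5]-sigmatropic shift of an acyl group around a cyclopentadiene ring. C5-C2 forms and C5-C3 breaks. C3-C9 rises to a double bond and C6-C8 rises to a double bond, while C2-C6 drops to a single bond and C8-C9 drops to a single bond. In the product, C2 bears the formyl group and a hydrogen, and the methyl group sits on the double-bonded C3.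

The forecaster reasoned that the carbonyl of the moving group could overlap with the ring ends on the way across. It expected that overlap to bring the barrier below that of a simple alkyl or hydrogen shift. The forecaster argued that the short distance between C3 and C2 should call for little distortion. The fluorine on C9 was thought to be mostly a spectator.

The forecaster reasoned that the product should gain from having the methyl group on a double bond. It expected the formyl group to be better off on a carbon that also carried a hydrogen. It judged the move of the fluorine to an inner diene carbon roughly neutral. The forecaster concluded that the product should end up below the reactant.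

How high is the climb? Unless the sentence names something else, read every energy as electronic energy at ωB97M-V/def2-TZVP on geometries from B3LYP-D3(BJ)/def2-SVP in the gas phase and every barrier as measured from the reactant at its lowest located minimum. The calculation gives a barrier of 14.9 kcal/mol in electronic energy above the reactant at its lowest located minimum at ωB97M-V/def2-TZVP//B3LYP-D3(BJ)/def2-SVP in the gas phase. The blind forecast of 17.0 kcal/mol for the barrier in electronic energy above the reactant at its lowest located minimum at ωB97M-V/def2-TZVP//B3LYP-D3(BJ)/def2-SVP in the gas phase proved 2.1 kcal/mol too high.

A second starting point is available for the count. Taken from there, the path shows a barrier of 14.9 kcal/mol in electronic energy above the minimum at the reactant end of the path at ωB97M-V/def2-TZVP//B3LYP-D3(BJ)/def2-SVP in the gas phase.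

Now keep the geometries and change the method. With the saddle point and the minima on both sides kept as optimised at B3LYP-D3(BJ)/def2-SVP, the barrier in electronic energy above the reactant at its lowest located minimum in the gas phase comes to 13.6 kcal/mol at B3LYP-D3(BJ)/def2-SVP, 13.1 kcal/mol at M06-2X/def2-TZVP, 10.4 kcal/mol at PBE0-D3(BJ)/def2-TZVP, 14.2 kcal/mol at ωB97X-D/def2-TZVP and 14.9 kcal/mol at ωB97M-V/def2-TZVP. Each shift can then be read on its own. Set against B3LYP-D3(BJ)/def2-SVP, M06-2X/def2-TZVP//B3LYP-D3(BJ)/def2-SVP moves the barrier, counted from the reactant at its lowest located minimum, by 0.5 kcal/mol: the two values count as about the same; both barriers are in electronic energy in the gas phase. Next, set against B3LYP-D3(BJ)/def2-SVP, ωB97X-D/def2-TZVP//B3LYP-D3(BJ)/def2-SVP moves the barrier, counted from the reactant at its lowest located minimum, by 0.6 kcal/mol: the two values count as about the same; both barriers are in electronic energy in the gas phase. Then, set against B3LYP-D3(BJ)/def2-SVP, PBE0-D3(BJ)/def2-TZVP//B3LYP-D3(BJ)/def2-SVP lowers the barrier, counted from the reactant at its lowest located minimum, by 3.2 kcal/mol; both barriers are in electronic energy in the gas phase.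

That leaves where the step leads. The path ends with a -2.5 kcal/mol reaction energy in electronic energy between the minima at the two ends of the path at ωB97M-V/def2-TZVP//B3LYP-D3(BJ)/def2-SVP in the gas phase. The step shows a -2.5 kcal/mol reaction energy in electronic energy between the reactant and the product, each at its lowest located minimum at ωB97M-V/def2-TZVP//B3LYP-D3(BJ)/def2-SVP in the gas phase. The calculation also has a -2.4 kcal/mol reaction energy in electronic energy between the minima at the two ends of the path at B3LYP-D3(BJ)/def2-SVP in the gas phase. The blind forecast of -3.0 kcal/mol for the reaction energy in electronic energy between the reactant and the product, each at its lowest located minimum at ωB97M-V/def2-TZVP//B3LYP-D3(BJ)/def2-SVP in the gas phase proved 0.5 kcal/mol too low, which counts as a hit.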